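`C[C:10]1=[CH:4][CH:3]=[C:1](c2ccc(Br)cc2)[CH2:8][S:2](=O)(=O)[CH2:7]1`

Between atoms that stand apart in the reactant no bond has to be made, and two bonds have to break, C8-S2 and C7-S2: `C[C:10]1=[CH:4][CH:3]=[C:1](c2ccc(Br)cc2)[CH2:8][S:2](=O)(=O)[CH2:7]1>>C[C:10](/[CH:4]=[CH:3]\[C:1](c1ccc(Br)cc1)=[CH2:8])=[CH2:7].O=[S:2]=O`.

As drawn, from left to right, this step is a cheletropic loss of sulfur dioxide from a 2,7-dihydrothiepine 1,1-dioxide to a hexa-1,3,5-triene whose middle double bond is cis along the chain.

What does the reactant hold? Its seven-membered ring runs from S2 through C8, C1, C3, C4, C10 and C7 back to S2. The sulfur atom S2 carries two oxygens, each drawn with a double bond, and its two carbon neighbours are C7 and C8.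

What sits at the carbons that lose the sulfur? C8 and C7 are methylene carbons, each with two hydrogens. C8 is bonded to C1, which bears a para-bromophenyl group. C7 is bonded to C10, which bears a methyl group. Between C1 and C10 the ring has two drawn double bonds, C1-C3 and C4-C10, joined by the single bond C3-C4.

What is new once both bonds to S2 are gone? C8-C1 rises to a double bond, C3-C4 rises to a double bond, and C10-C7 rises to a double bond. C1-C3 drops to a single bond, and C4-C10 drops to a single bond. The ring is open, C8 and C7 are the methylene ends of the chain `C=C(C)/C=C\C(=C)c1ccc(Br)cc1`, and S2 departs with its two oxygens as sulfur dioxide, `O=S=O`.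

Geometries from B3LYP-D3(BJ)/def2-SVP; on them electronic energies in the gas phase, barriers from the reactant at its lowest located minimum.

Between B3LYP-D3(BJ)/def2-SVP and ωB97M-V/def2-TZVP this step's barrier moves by +16.5 kcal/mol: from 23.2 kcal/mol to 39.7 kcal/mol.

The moves of 137 steps computed alike in its class have the median +16.9 kcal/mol; eight of ten are found in the span from +16.2 kcal/mol to +17.3 kcal/mol: this step lies inside that span.

The barrier at ωB97M-V/def2-TZVP of a next step computed alike is estimated by its barrier at B3LYP-D3(BJ)/def2-SVP with the class's median added, give or take 0.7 kcal/mol: the sum lay that near in eight of ten or more of the steps counted.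

Left as they are, this step's two barriers are 16.5 kcal/mol apart; once the median is added the distance is 0.4 kcal/mol (the sum: 40.1 kcal/mol): within the allowance.

This step is itself among the 137 steps counted.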